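The structures show where the change can happen. In `C[CH2:8][OH:7]`, the carbon C8 carries a methyl group, the hydroxyl oxygen O7 with its hydrogen H7, the hydrogen H8 and one further hydrogen. In `COC(OC)[CH:1]=[O:3]`, the aldehyde carbon C1 is double-bonded to O3 and joined to a carbon that bears two methoxy groups. Neither methoxy group holds a reacting atom. The step as drawn is `C[CH2:8][OH:7].COC(OC)[CH:1]=[O:3]>>C[CH:8]=[O:7].COC(OC)[CH2:1][OH:3]`. The step drawn here, read from left to right, is an uncatalysed transfer of two hydrogens from an alcohol to a carbonyl group.

Comparing the two sides of the arrow, H8-C8 and O7-H7 break, while H8-C1 and H7-O3 form. H8 passes from carbon to carbon, and H7 passes from oxygen to oxygen. The alcohol gives up both hydrogens, and the aldehyde takes up both. C8 carries two hydrogens as drawn on the left and one on the right, whereas C1 carries one on the left and two on the right. C8-O7 rises to a double bond, giving the aldehyde `CC=O`. C1-O3 drops to a single bond, giving the alcohol `COC(CO)OC`. No carbon-carbon bond changes in the drawing.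

Energies are given in electronic energy at B3LYP-D3(BJ)/def2-SVP in the gas phase and a barrier is counted from the complex of the two partners, unless something else is named. The bond orders are of Wiberg's kind, in the IAO basis.

Attention goes to H8 and H7 and the four bonds that carry them. In the calculation, at 1% of the stretch of the path in which the bonds change, the electronic energy at B3LYP-D3(BJ)/def2-SVP in the gas phase is 10.7 kcal/mol above the complex of the two partners, with H8-C1 at 1.87 Å (bond order 0.06), H7-O3 at 1.70 Å (0.09), H8-C8 at 1.11 Å (0.87), O7-H7 at 0.98 Å (0.78).

Where on the path does the transition state lie? The transition state is reached at 51% of the stretch of the path in which the bonds change. How high does it stand? The calculation finds a barrier that comes to 26.9 kcal/mol above the complex of the two partners, in electronic energy at B3LYP-D3(BJ)/def2-SVP in the gas phase. Beside it stands a barrier that comes to 31.8 kcal/mol above the complex of the two partners, in electronic energy at ωB97M-V/def2-TZVP//B3LYP-D3(BJ)/def2-SVP in the gas phase.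

What lengths and bond orders do the four bonds have at the transition state? In the computed path, at 51% of the stretch of the path in which the bonds change, the electronic energy at B3LYP-D3(BJ)/def2-SVP in the gas phase is 26.9 kcal/mol above the complex of the two partners, with H8-C1 at 1.32 Å (bond order 0.48), H7-O3 at 1.23 Å (0.40), H8-C8 at 1.35 Å (0.44), O7-H7 at 1.16 Å (0.47). How far has the change in bond order come at that point? The four forming and breaking bonds have made 49% of their change in bond order at the transition state, on average: by that measure (under 40% early, over 60% late) it is central; where it lies on the way, in per cent of the stretch, is another measure. The path runs in one stage.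

The same four labels, H8-C1, H7-O3, H8-C8 and O7-H7, are now followed to the close of the stretch in which they change. On the computed path, at 100% of the stretch of the path in which the bonds change, the electronic energy at B3LYP-D3(BJ)/def2-SVP in the gas phase is 7.9 kcal/mol above the complex of the two partners, with H8-C1 at 1.10 Å (bond order 0.88), H7-O3 at 0.98 Å (0.76), H8-C8 at 1.87 Å (0.05), O7-H7 at 1.64 Å (0.11). At 100% of that stretch the path is not yet at its end: the energy there lies 11.8 kcal/mol above the minimum at the product end of the path. The step has a -3.9 kcal/mol reaction energy between the minima at the two ends of the path, in electronic energy at B3LYP-D3(BJ)/def2-SVP in the gas phase.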